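Start with the ring of six reacting atoms at the saddle point, which you can read off the reaction as drawn: `C/[CH:9]=[CH:4]/[CH:1]=[CH2:7].COC[C:6](C)=[S:3]>>COC[C@:6]1(C)[CH2:7][CH:1]=[CH:4][C@@H:9](C)[S:3]1`. The step drawn here, read from left to right, is a hetero-Diels-Alder reaction of a diene with a thiocarbonyl compound. Which atoms make up that ring? You have four carbons of the diene, C9, C4, C1 and C7, and the carbon and sulfur of the thiocarbonyl group, C6 and S3. What sits on the diene? C7 is a methylene end, C1 and C4 each carry one hydrogen, and C9 carries one hydrogen and a methyl group. And on the other molecule? C6 bears a methyl group and a methoxymethyl group, and it is double-bonded to S3. Which bonds change? Two bonds form: C7-C6 joins the methylene end to the thiocarbonyl carbon, and C9-S3 joins the methyl-bearing end of the diene to the sulfur. C6-S3, C7-C1 and C4-C9 each drop to a single bond, and C1-C4 rises to a double bond. What is new in the product? You now have a ring in which S3 links C6 and C9. C6 bears S3, C7, the methyl group and the methoxymethyl group; C9 bears S3, C4, its methyl group and a hydrogen; each is drawn with a defined configuration. One level throughout, B3LYP-D3(BJ)/def2-SVP, gas phase, geometries and harmonic frequencies included; in this class two molecules meet at the saddle point; each barrier is taken from the separated molecules. The zero-point energy is the vibrational energy left at absolute zero; the saddle point's share less the starting point's is added to the electronic barrier. On this step a correction of +1.8 kcal/mol links the electronic barrier, 5.5 kcal/mol, to the barrier with zero-point energy, 7.3 kcal/mol. Among 148 steps of this class the correction runs from +0.9 kcal/mol to +1.8 kcal/mol in four cases of five, with +1.4 kcal/mol as its median; the step told here lies at the upper end of that range. A margin of 0.5 kcal/mol around the electronic barrier plus 1.4 kcal/mol took in at least four in five of these steps: keep it for a further step. This step's own sum, 6.9 kcal/mol, misses the computed 7.3 kcal/mol by 0.4 kcal/mol: inside the margin.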